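The reactant end of the path holds two partners, and the change between them is drawn like this: `C[C:7]#[N+:8][CH2-:9].C/[CH:2]=[CH:1]\C1OCCO1>>C[C:7]1=[N:8][CH2:9][C@H:1](C2OCCO2)[C@@H:2]1C`. The step drawn here, read from left to right, is a 1,3-dipolar cycloaddition of a nitrile ylide to an alkene.

Take the partner with the nitrogen. Its working part is three atoms in a row, C7, N8 and C9, with a methyl group on C7. C7 is triply bonded to N8, and N8 is singly bonded to C9, a methylene end. N8 carries a formal plus charge and C9 a formal minus charge, so the drawing puts both charges inside the chain.

The other partner has its double bond between C2 and C1. C2 bears a methyl group. C1 bears a ring with two oxygens, attached through the carbon that sits between those oxygens, and the drawing sets this ring cis to the methyl group on the double bond.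

Now read across the arrow. Two bonds form, C7-C2 and C9-C1. C2-C1 drops to a single bond. C7 and C9 are the two ends of the chain, so a ring closes through C7, N8, C9, C1 and C2. The product is a five-membered ring with one nitrogen in it, and the ring with the two oxygens stays on as a side group, untouched in the drawing. The methyl groups stay where they were, on C7 and on C2. The new ring holds a double bond between C7 and N8 as drawn, and the product carries no formal charges.

For the numbers that now come, here the level is B3LYP-D3(BJ)/def2-SVP in the gas phase, energies are told in electronic energy and a barrier is measured from the complex of the two partners, save where something else is named. By bond order is meant the Wiberg bond order in the IAO basis, by charge the IAO charge.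

The pairs to watch are C7 with C2 and C9 with C1: 1% of the way along the stretch of the path in which the bonds change, the electronic energy at B3LYP-D3(BJ)/def2-SVP in the gas phase lies 4.7 kcal/mol above the complex of the two partners; C7-C2 measures 2.76 Å (bond order 0.06), C9-C1 measures 2.97 Å (0.05).

How high is the climb between the two ends of the path? The calculation puts it at an 8.0 kcal/mol barrier above the complex of the two partners, in electronic energy at B3LYP-D3(BJ)/def2-SVP in the gas phase. Beside it stands a 9.4 kcal/mol barrier above the complex of the two partners, in electronic energy at ωB97M-V/def2-TZVP//B3LYP-D3(BJ)/def2-SVP in the gas phase.

Where along the path does the transition state lie? In the calculation, 37% of the stretch of the path in which the bonds change lies before the transition state. On that question the bond orders have their say too: early or late is judged here by the bond orders: on average the two forming bonds have come 22% of their way at the transition state (early under 40%, late over 60%), which makes it early; the place on the way, in per cent of the stretch, is a second measure.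

Do C7-C2 and C9-C1 change together, or one after the other? In this step, along the path C7-C2 and C9-C1 change together. The path has a single stage, and at the transition state, C7-C2 and C9-C1 are about equally far along.

Back to the new bonds C7-C2 and C9-C1: 76% of the way along the stretch of the path in which the bonds change, the electronic energy at B3LYP-D3(BJ)/def2-SVP in the gas phase lies 17.6 kcal/mol below the complex of the two partners; C7-C2 measures 1.99 Å (bond order 0.74), C9-C1 measures 1.97 Å (0.77). The path goes on beyond the point at 76% of that stretch: the energy there is still 50.0 kcal/mol above the minimum at the product end of the path. The whole step carries a reaction energy of -67.6 kcal/mol between the minima at the two ends of the path, in electronic energy at B3LYP-D3(BJ)/def2-SVP in the gas phase. With the geometries unchanged, a better level, ωB97M-V/def2-TZVP, gives this step a reaction energy of -75.9 kcal/mol.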